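A: First glance at the structures: `C[C@:9](c1cccc(C#N)c1)([CH2:5][CH:4]=[CH2:2])[CH:1]=[CH2:8]>>C/[C:9](c1cccc(C#N)c1)=[CH:1]\[CH2:8][CH2:2][CH:4]=[CH2:5]`. The forecaster judged the quaternary carbon C9 to be the weak point of the reactant. That carbon carries a methyl group, a cyanophenyl ring, the vinyl carbon C1 and the allylic carbon C5.

B: Which bonds does the drawing change?

A: C2-C8 forms and C5-C9 breaks. C4-C5 and C9-C1 rise to double bonds, while C2-C4 and C1-C8 drop to single bonds. As drawn, from left to right, this step is a Cope rearrangement.

B: What did the forecaster make of the two ends of the step?

A: It reasoned that the product would replace the quaternary carbon with a trisubstituted alkene conjugated with the aryl ring. That conjugation should make the step exothermic, and such a step should have its transition state displaced toward the reactant. The forecaster concluded that the transition state would be early.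

B: And the height of the barrier?

A: It expected a barrier below that of plain hexadiene. The forecaster reasoned that three things would lower it: relief at the quaternary carbon, the developing conjugation and the aryl stabilization.

B: What about the two partial bonds?

A: The aryl group at C9 should stabilize radical-like character there, and that should stretch both partial bonds. The forecaster expected C5-C9 to be the longer of the two.

B: Then let us turn to the calculation. Energies?

A: Energies it is. Here the level is M06-2X/def2-TZVP//B3LYP-D3(BJ)/def2-SVP in the gas phase, energies are told in electronic energy and a barrier is measured from the reactant at its lowest located minimum, save where something else is named. The calculation gives a reaction energy of -4.2 kcal/mol in electronic energy between the reactant and the product, each at its lowest located minimum at M06-2X/def2-TZVP//B3LYP-D3(BJ)/def2-SVP in the gas phase. The climb comes out as a barrier of 34.0 kcal/mol in electronic energy above the reactant at its lowest located minimum at M06-2X/def2-TZVP//B3LYP-D3(BJ)/def2-SVP in the gas phase. The blind forecast of 29.0 kcal/mol for the barrier in electronic energy above the reactant at its lowest located minimum at M06-2X/def2-TZVP//B3LYP-D3(BJ)/def2-SVP in the gas phase came out 5.0 kcal/mol too low.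

B: What sort of saddle point stands at the top?

A: At the transition state the six reacting atoms form a chair. The optimised structure has a single imaginary frequency of 459i cm-1. Along the path the bonds change in one stage.

B: Now the new bond, please.

A: The path ends with C2-C8 at 1.55 Å at the product end of the path, and the saddle point has C2-C8 at 2.22 Å at the transition state. The forecast of 2.25 Å for C2-C8 came out 0.03 Å too long, which counts as a hit.

B: And the bond that breaks?

A: The path opens with C5-C9 at 1.57 Å at the reactant end of the path, and the saddle point has C5-C9 at 2.15 Å at the transition state. The forecast of 2.35 Å for C5-C9 came out 0.20 Å too long. The guess that C5-C9 would be the longer of the two partial bonds does not hold: it is the shorter.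

B: That leaves the look of the transition state. What do the bond orders say?

A: By bond order is meant the Wiberg bond order in the IAO basis, by charge the IAO charge, at B3LYP-D3(BJ)/def2-SVP. The saddle point has a C2-C8 bond order of 0.38 at the transition state and a C5-C9 bond order of 0.42. The other bonds of the ring stand at a C2-C4 bond order of 1.50 and a C1-C8 bond order of 1.52. Next come a C4-C5 bond order of 1.43 and a C9-C1 bond order of 1.33.

B: And the progress of the two main bonds?

A: C2-C8 has made 39% of its change in bond order. Likewise, C5-C9 has made 55% of its change in bond order. Over the pair, the two forming and breaking bonds have made 47% of their change in bond order on average. The blind forecast that the transition state would be early does not hold: the saddle point is central.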